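`Cl[C:9]#[N+:5][N-:2]c1ccccc1.FC(F)(F)[N:3]=[CH2:4]`

Exam question: what does chlorine in place of hydrogen on C9 change in this pair of reactions?

Both reactions use the same partner, `FC(F)(F)[N:3]=[CH2:4]`, with a trifluoromethyl group on N3 and a methylene end at C4. The other partner also keeps its framework in both: a phenyl group on N2, with N2 bonded to N5 and N5 bonded to C9. The chloro member is drawn as `Cl[C:9]#[N+:5][N-:2]c1ccccc1.FC(F)(F)[N:3]=[CH2:4]>>FC(F)(F)[N:3]1[C:9](Cl)=[N:5][N:2](c2ccccc2)[CH2:4]1`, and the hydrogen member as `c1ccc([N-:2][N+:5]#[CH:9])cc1.FC(F)(F)[N:3]=[CH2:4]>>FC(F)(F)[N:3]1[CH:9]=[N:5][N:2](c2ccccc2)[CH2:4]1`. In each, C9-N3 and N2-C4 form in the same step, N3-C4 drops to a single bond, N5-C9 drops from a triple to a double bond, and N3, C9, N5, N2 and C4 end up in one five-membered ring.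

The one difference is the group on C9. That atom gains a bond, C9-N3, so the change sits directly on a reacting atom and stays there in the product. Three questions are open. What barrier does each member have? How far have the two new bonds come at each transition state? Where does each reaction end?

The barrier comes first. Barriers are counted from the separated molecules; unless something else is named they are given in electronic energy, in the gas phase, at ωB97M-V/def2-TZVP//B3LYP-D3(BJ)/def2-SVP. Going from the hydrogen member to the chloro member lowers the barrier in electronic energy above the separated molecules at ωB97M-V/def2-TZVP//B3LYP-D3(BJ)/def2-SVP in the gas phase by 1.5 kcal/mol, from 1.6 kcal/mol to 0.1 kcal/mol.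

Now the transition states, beginning at the atom that carries the group. The bond to look at is C9-N3, and then N2-C4, at the other end of the new ring. The bond orders are of Wiberg's kind, in the IAO basis, at B3LYP-D3(BJ)/def2-SVP. Set next to each other, the two members are about the same in the mean share of their change in bond order that the two forming bonds have made, the share of its change in bond order that C9-N3 has made, the share of its change in bond order that N2-C4 has made and the synchronicity, all at the transition state.

Which of the two new bonds has come further in each member? At the transition state of the hydrogen member, N2-C4 and C9-N3 are about equally far along, and at the transition state of the chloro member, N2-C4 and C9-N3 are about equally far along.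

Where on the path does this point lie? The transition state is early in both members.

Where does each reaction end, once the ring has closed? The reaction energy in electronic energy between the separate, relaxed molecules of the two sides at ωB97M-V/def2-TZVP//B3LYP-D3(BJ)/def2-SVP in the gas phase for the chloro member, -67.5 kcal/mol, is lower than that for the hydrogen member, -64.8 kcal/mol.

The barriers have a second reading too, and the barrier in electronic energy above the separated molecules at B3LYP-D3(BJ)/def2-SVP in the gas phase for the chloro member, -3.4 kcal/mol, is lower than that for the hydrogen member, -1.1 kcal/mol.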